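`C[C:9](=[CH2:6])[N-:1][N+:7]#[C:8]c1ccccc1`

A phenyl ring sits on C8 and a methyl group sits on C9 in the reaction as drawn: `C[C:9](=[CH2:6])[N-:1][N+:7]#[C:8]c1ccccc1>>C[C:9]1=[N:1][N:7]=[C:8](c2ccccc2)[CH2:6]1`. As drawn, from left to right, this step is a 1,5-electrocyclisation of an N-vinyl nitrile imine.

What is the reactant? In `[CH2:6]=[C:9](C)[N-:1][N+:7]#[C:8]c1ccccc1` an open chain of five atoms links C8 to C6. The phenyl ring is attached to C8, C8 is joined to N7 by a triple bond, N7 is joined to N1 by a single bond, and N1 is joined to C9 by a single bond. C9 carries the methyl group and a double bond to C6, a terminal methylene carbon with two hydrogens. N7 bears a formal positive charge, N1 bears a formal negative charge, and the molecule as a whole is neutral.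

Which atoms have to connect? C8 and C6 stand at the two ends of the chain, with no bond between them in the reactant. C8 has no hydrogen on it; C6 has its two.

Which bonds change? C8-C6 forms as a new bond. C9-C6 drops to a single bond. N1-C9 rises to a double bond. C8-N7, drawn triple in the reactant, is drawn double in the product.

What is new in the product? Neither nitrogen of `C[C:9]1=[N:1][N:7]=[C:8](c2ccccc2)[CH2:6]1` bears a formal charge. The new ring has five atoms: C8, N7, N1, C9 and C6. C6 is now a ring methylene between C8 and C9, and each of those two carbons bears its own group and a ring double bond to nitrogen.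

Gas phase, electronic energies, barriers from the reactant at its lowest located minimum; the geometries come from B3LYP-D3(BJ)/def2-SVP. -1.9 kcal/mol: by so much this step's barrier moves from B3LYP/def2-SVP, 19.0 kcal/mol, to B3LYP-D3(BJ)/def2-SVP, 17.1 kcal/mol. Over 52 steps of the class, computed alike, that change has a median of -1.8 kcal/mol; its middle eight tenths run from -2.0 kcal/mol to -1.2 kcal/mol: this step lies inside that span. In eight of ten or more of these steps the class's median, added to the barrier at B3LYP/def2-SVP, gave the barrier at B3LYP-D3(BJ)/def2-SVP to within 0.6 kcal/mol: on a next step of the class computed alike allow for that much. This step's own sum, 17.2 kcal/mol, misses its barrier at B3LYP-D3(BJ)/def2-SVP by 0.1 kcal/mol: within the allowance; taken as it is, the barrier at B3LYP/def2-SVP misses that at B3LYP-D3(BJ)/def2-SVP by 1.9 kcal/mol; this step is itself among the 52 steps counted.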